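Which bonds have to be made and broken in `CC(C)C[C@@H:9]([CH:7]=[CH2:5])[O:3][C:2]#[N:1]>>CC(C)C/[CH:9]=[CH:7]\[CH2:5][N:1]=[C:2]=[O:3]`? You have to make N1-C5 and break O3-C9. As drawn, from left to right, this step is a [3,3]-sigmatropic rearrangement of an allylic cyanate or thiocyanate to an isocyanate or isothiocyanate.

What do you start from? Take the left-hand side atom by atom. C9 is a stereocentre, and it carries four different things: a hydrogen, an isobutyl group, the oxygen O3 and the vinyl group made of C7 and C5. O3 is joined on its other side to C2, and C2 is tied to N1 by a triple bond: O3, C2 and N1 are the cyanate group. C5 is the methylene end of the vinyl group, with two hydrogens, and N1 is the end of the cyanate group, with nothing beyond C2.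

Now count along the chain: N1, C2, O3, C9, C7, C5. That is six atoms in a row, and its two ends are the pair that has to bond. At the saddle point these six reacting atoms form a ring. The isobutyl group takes no part, and none of its bonds changes.

And the other four bonds? C2-O3 rises to a double bond, and N1-C2 goes from triple to double. C9-C7 rises to a double bond, and C7-C5 drops to a single bond.

What is new on the right? C5 now carries an isocyanate group through N1. C9 is no longer a stereocentre: it keeps its hydrogen and its isobutyl group and stands in a double bond to C7, drawn with the isobutyl group and C5 on the same side.

Counted from the reactant at its lowest located minimum: electronic energies, gas phase, geometries from B3LYP-D3(BJ)/def2-SVP throughout. The barrier of this step: 15.1 kcal/mol at B3LYP-D3(BJ)/def2-SVP; 20.2 kcal/mol at ωB97M-V/def2-TZVP; the move, +5.1 kcal/mol. Of its class 165 steps are computed alike: for them that move has a median of +5.1 kcal/mol, and eight of ten lie between +4.1 kcal/mol and +6.9 kcal/mol: this step lies inside that span. In eight of ten or more of these steps the class's median, added to the barrier at B3LYP-D3(BJ)/def2-SVP, gave the barrier at ωB97M-V/def2-TZVP to within 1.8 kcal/mol: on a next step of the class computed alike allow for that much. On this step itself 15.1 kcal/mol with the median added gives 20.2 kcal/mol, 0.0 kcal/mol from the 20.2 kcal/mol at ωB97M-V/def2-TZVP: within that allowance.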